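The question asks which numbers can stand as the barrier of one step, and from where each of them is counted. The structures as drawn are `COC(=O)c1ccc([C:9]#[N+:8][CH-:4][C:3](C(F)(F)F)=[CH2:2])cc1>>COC(=O)c1ccc([C:9]2=[N:8][CH:4]=[C:3](C(F)(F)F)[CH2:2]2)cc1`. On the left, C9 carries an aryl ring with the ester group in its para position, and C9 is triply bonded to N8, which bears a formal plus charge. N8 is bonded to C4, which has one hydrogen and a formal minus charge. C4 is bonded to C3, which carries the trifluoromethyl group and is doubly bonded to C2, a methylene end. On the right, the formal charges are gone and the product holds a five-membered ring. The new bond is C9-C2. C3-C2 drops to a single bond, and C4-C3 rises to a double bond. C9-N8 is drawn triple on the left and double on the right.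

As drawn, from left to right, this step is a 1,5-electrocyclisation of a C-vinyl nitrile ylide.

How high does the saddle point of this step stand, and how far does that number move with the kind of energy and with the starting point of the count? Unless something else is named, barriers are counted from the reactant at its lowest located minimum and given in electronic energy, in the gas phase, at ωB97M-V/def2-TZVP//B3LYP-D3(BJ)/def2-SVP. Starting from the bare electronic energy, the calculation finds a 9.0 kcal/mol barrier above the reactant at its lowest located minimum, in electronic energy at ωB97M-V/def2-TZVP//B3LYP-D3(BJ)/def2-SVP in the gas phase. Zero-point energy comes next, and with it the step has an 8.7 kcal/mol barrier above the reactant at its lowest located minimum, in electronic energy with zero-point energy at ωB97M-V/def2-TZVP//B3LYP-D3(BJ)/def2-SVP in the gas phase. The enthalpy gives an 8.1 kcal/mol barrier above the reactant at its lowest located minimum, in enthalpy at ωB97M-V/def2-TZVP//B3LYP-D3(BJ)/def2-SVP in the gas phase.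

The free energy of activation is the free-energy difference between the saddle point and the starting minimum under a chosen standard state, the quantity that enters a rate expression. Harmonic vibrations give a 9.6 kcal/mol barrier above the reactant at its lowest located minimum, in free energy (harmonic, 1 atm) at ωB97M-V/def2-TZVP//B3LYP-D3(BJ)/def2-SVP in the gas phase. The treatment of low modes is the next choice, and the one after Grimme gives a 9.3 kcal/mol barrier above the reactant at its lowest located minimum, in free energy (low modes after Grimme, 1 atm) at ωB97M-V/def2-TZVP//B3LYP-D3(BJ)/def2-SVP in the gas phase. The standard state is the final choice: harmonic vibrations at the molar state give a 9.6 kcal/mol barrier above the reactant at its lowest located minimum, in free energy (harmonic, 1 M) at ωB97M-V/def2-TZVP//B3LYP-D3(BJ)/def2-SVP in the gas phase. The low modes after Grimme at the molar state give a 9.3 kcal/mol barrier above the reactant at its lowest located minimum, in free energy (low modes after Grimme, 1 M) at ωB97M-V/def2-TZVP//B3LYP-D3(BJ)/def2-SVP in the gas phase.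

From where is each of these counted? One molecule reacts here, and the count has one reactant. The barriers so far all start from the reactant at its lowest located minimum. The minimum at the reactant end of the path is a starting point of its own. Counted from it, the step has a 9.7 kcal/mol barrier above the minimum at the reactant end of the path, in electronic energy at ωB97M-V/def2-TZVP//B3LYP-D3(BJ)/def2-SVP in the gas phase.

Where does the step lead? The path shows a reaction energy of -44.7 kcal/mol between the minima at the two ends of the path, in electronic energy at B3LYP-D3(BJ)/def2-SVP in the gas phase. The step ends with a reaction energy of -52.6 kcal/mol between the minima at the two ends of the path, in electronic energy at ωB97M-V/def2-TZVP//B3LYP-D3(BJ)/def2-SVP in the gas phase.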